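The forecaster pictured a methyl group crossing a ring on seeing `C[C:3]#[N:6].C=C[C:5](C)([NH2:7])[CH3:1]>>C[C:3](=[NH:6])[CH3:1].[H]/[N:7]=[C:5](\C)C=C`. Partner A is `C=C[C:5](C)([CH3:1])[NH2:7]`, which bears C1, C5, N7 and H7, and partner B is `C[C:3]#[N:6]`, which bears C3 and N6. As drawn, C3-C1 and N6-H7 form, and C1-C5 and H7-N7 break. C5-N7 rises to a double bond, and C3-N6 goes from a triple bond to a double bond. At the transition state the reacting atoms form a ring of six atoms: C1, C5, N7, H7, N6 and C3.

What would such a transfer cost? The forecaster reasoned that the saturated carbon in transit was the decisive feature. It argued that a methyl carbon had a directional orbital and could not bridge two partners cheaply. That cost should set the height of the barrier.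

Where along the path should the saddle point stand? The forecaster judged the overall exchange of bonds to be close to thermoneutral. It concluded that the transition state should be pushed strongly toward neither end. It pictured C1 between C5 and C3 with both partial bonds long and weak. The hydrogen H7 should be in mid-transfer between N7 and N6. The forecaster expected a central transition state. It also guessed a barrier and lengths for C3-C1 and N6-H7 from that picture.

How long is the new carbon-carbon bond at the saddle point? The calculation has C3-C1 measuring 1.52 Å at the product end of the path and C3-C1 measuring 2.15 Å at the transition state. The forecast of 2.10 Å for C3-C1 is 0.05 Å shorter than the calculated value and counts as a hit.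

And the new bond to hydrogen? The optimised path ends with N6-H7 measuring 1.03 Å at the product end of the path and passes through N6-H7 measuring 1.61 Å at the transition state. The forecast of 1.35 Å for N6-H7 is 0.26 Å shorter than the calculated value.

What happens to the two bonds that break? They start from C1-C5 measuring 1.55 Å at the reactant end of the path and H7-N7 measuring 1.02 Å. The saddle point itself has C1-C5 measuring 2.48 Å at the transition state and H7-N7 measuring 1.07 Å.

How high is the barrier? Energies are given in electronic energy at M06-2X/def2-TZVP//B3LYP-D3(BJ)/def2-SVP in the gas phase, unless something else is named, and a barrier is counted from the complex of the two partners. The barrier in electronic energy above the complex of the two partners in the gas phase, always with the saddle point and the minima on both sides as optimised at B3LYP-D3(BJ)/def2-SVP, comes to 70.4 kcal/mol at B3LYP-D3(BJ)/def2-SVP, 82.1 kcal/mol at ωB97M-V/def2-TZVP and 80.7 kcal/mol at M06-2X/def2-TZVP. The blind forecast of 58.0 kcal/mol for the barrier in electronic energy above the complex of the two partners at M06-2X/def2-TZVP//B3LYP-D3(BJ)/def2-SVP in the gas phase lies 22.7 kcal/mol under the calculated value.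

What does bending the two partners into this shape cost? The electronic distortion energy of partner B at B3LYP-D3(BJ)/def2-SVP in the gas phase, 13.1 kcal/mol, is smaller than that of partner A, 74.4 kcal/mol. Against this stands an electronic interaction energy of -22.9 kcal/mol between the two distorted partners at the transition state at B3LYP-D3(BJ)/def2-SVP in the gas phase.

Which way does charge flow between the partners? By bond order is meant the Wiberg bond order in the IAO basis, by charge the IAO charge, at B3LYP-D3(BJ)/def2-SVP. Among the frontier orbitals, the gap from the HOMO of partner A to the LUMO of partner B at B3LYP-D3(BJ)/def2-SVP, 7.3 eV, is smaller than the gap from the HOMO of partner B to the LUMO of partner A at B3LYP-D3(BJ)/def2-SVP, 9.5 eV. Partner A has given up 0.16 e of charge at the transition state, and partner B has taken up 0.16 e of charge at the transition state. Atom C1 carries a charge of -0.39 e on C1 at the reactant end of the path and a charge of -0.56 e on C1 at the transition state.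

How far has each bond come at the saddle point? C1-C5 has covered 72% of the way to its product bond order, and H7-N7 has covered 22% of the way to its product bond order. C3-C1 has covered 38% of the way to its product bond order, and N6-H7 has covered 19% of the way to its product bond order. The computed structure has a synchronicity of 0.69 at the transition state. On average the four forming and breaking bonds stand at 38% of their change in bond order at the transition state. The blind forecast that the transition state would be central does not hold: the transition state is early.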